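Only the structures were open to the forecaster: the drawn reaction, the bonds that change, the level, the medium and what was asked, and no number of the calculation.

The step as drawn: `FC(F)(CO[C@@:4]([NH2+:10]CCC)(C(OCc1nn(Cc2ccccc2)c(-c2ccccc2)c1)(C)C)[O-:3])F.[nH:1]1[c:2](=[O:11])cccc1>>C(O[C@@:4]([NH:10]CCC)(C(C)(C)OCc1cc(n(n1)Cc1ccccc1)-c1ccccc1)[OH:3])C(F)(F)F.c1c[c:2]([OH:11])[n:1]cc1`.

On the left, N10 bears H10 and a positive charge, and O3 on C4 bears a negative charge. In the pyridone, H1 stands on the ring nitrogen N1, and O11 is the oxygen on C2. On the right, O3 carries the former H1 and O11 carries the former H10. Two bonds form, O3-H1 and H10-O11, and two break, N10-H10 and N1-H1. As drawn, the step is a proton relay through 2-pyridone that turns a zwitterionic tetrahedral adduct into the neutral one.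

What should the barrier be, with no number in hand? The forecaster reasoned that the charge separation should be poorly stabilised in the gas phase. It reasoned that neutralising this charge should release more energy than the move to the hydroxypyridine tautomer would cost. The forecaster judged, mistakenly, that the oxide should remain a much stronger base than the deprotonated pyridone; with the positively charged N10 on the same carbon, the oxide is in fact the weaker base. The forecaster concluded that the barrier should arise mainly from the motion of the proton and from tightening the cyclic arrangement.

Which proton should be caught in flight? The forecaster reasoned that a step this strongly downhill should have an early transition state. It expected the transfer of H1 to the oxide to come first, with H10 following afterwards. H1 should then be the proton in flight, somewhat closer to N1 than to O3.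

Now the calculation. A neural network potential named OrbMol v2 yielded both geometries and energies. Gas-phase electronic energy is meant, measured from the reactant-side minimum; at the reactant end the molecules form a single complex.

How high is the step? The drawn reaction has a reaction energy of -0.8 kcal/mol, from one end of the path to the other, where the products lie together as one complex. At this level, and from complex to complex, the step is less downhill than the forecaster expected. The climb comes out as a barrier of 6.7 kcal/mol. The blind guess of 3.0 kcal/mol for the barrier ended up 3.7 kcal/mol too low. Just one starting conformer and arrangement of the partners was followed.

What does the saddle point look like around H10? The reactant has N10-H10 measuring 1.04 Å at the path's start, and the saddle point has N10-H10 of length 1.13 Å in the transition state. On the oxygen side, the saddle point has H10-O11 of length 1.43 Å in the transition state, and the product has H10-O11 at 0.99 Å at the path's end.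

GFN2-xTB supplied the Wiberg bond orders. How far have the bonds changed on that scale? Around H10 the saddle point has an N10-H10 bond order of 0.63 at the saddle and an H10-O11 bond order of 0.24. Around H1 the same picture has an O3-H1 bond order of 0.58 and an N1-H1 bond order of 0.28. Beyond the protons, it has a C4-O3 bond order of 1.10 and an O11-C2 bond order of 1.36.

That leaves the lengths around H1. The product has O3-H1 at 1.00 Å at the product end of the path, and the optimised saddle point has O3-H1 measuring 1.10 Å at the saddle point. The guess of 1.33 Å for O3-H1 came out 0.23 Å too long.

On the nitrogen side, the reactant has N1-H1 at 1.05 Å at the path's reactant end, and the saddle point has N1-H1 of length 1.43 Å at the transition state. The guess of 1.20 Å for N1-H1 proved 0.23 Å too short. The potential was built to copy ωB97M-V in def2-TZVPD. The energy of the saddle point was lowered by three tenths of a kcal/mol, a correction fitted to DFT on similar steps. Zero-point energy is not part of the electronic energies, while a hydrogen moves in this step.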